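`C[C:8](C)=[CH2:2].N[CH:7]=[O:6]`

The bonds of this step change in a ring of four reacting atoms at the saddle point, C2, C8, C7 and O6, and the reaction as drawn is `C[C:8](C)=[CH2:2].N[CH:7]=[O:6]>>C[C:8]1(C)[C@@H:7](N)[O:6][CH2:2]1`. The steps of one class all share one pattern of changing bonds between the same elements; in this step a carbon-carbon bond forms, a carbon-oxygen bond forms, a carbon-carbon double bond becomes a single bond and a carbon-oxygen double bond becomes a single bond; the members are steps that start from two molecules, taken from a public data set and computed anew. In the steps of one class the same bonds change and the same ones share an atom; the members have at most 10 non-hydrogen atoms. One partner is isobutene, `[CH2:2]=[C:8](C)C`, whose carbon-carbon double bond joins C2, a methylene end, to C8, which carries two methyl groups. The other partner is formamide, `N[CH:7]=[O:6]`, in which C7 carries one hydrogen and an amino group and is double-bonded to the carbonyl oxygen O6. The new bond C8-C7 forms between the substituted alkene carbon and the amide carbon. The new bond C2-O6 forms between the methylene end and the carbonyl oxygen. C8-C2 drops to a single bond, and C7-O6 drops to a single bond. The product, `C[C:8]1(C)[CH2:2][O:6][C@@H:7]1N`, is an oxetane, and its new ring holds O6 and three carbons. In that ring C8 is a quaternary carbon bearing both methyl groups, C7 is a stereocentre bearing the amino group and one hydrogen, and C2 is a methylene group bonded to O6. B3LYP-D3(BJ)/def2-SVP, gas phase, for energies, geometries and harmonic frequencies alike; in this class two molecules meet at the saddle point, and both barriers count from the separated molecules. Vibrations keep half a quantum each even at absolute zero: the zero-point energy; its change on the way to the saddle point goes into the barrier. For this step the calculation gives 59.5 kcal/mol in electronic energy and 60.3 kcal/mol with zero-point energy: its correction is +0.8 kcal/mol. The class is counted over 181 steps: their median correction is +1.0 kcal/mol, and four in five of them fall between +0.1 kcal/mol and +2.0 kcal/mol; the step told here lies inside that range. To estimate a further step of this class, add 1.0 kcal/mol to its electronic barrier and expect to be within 1.0 kcal/mol, as for at least four in five counted steps. Here: 60.5 kcal/mol by the sum, 60.3 kcal/mol by the calculation: 0.2 kcal/mol apart, inside the margin.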